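The forecaster could see two structures, the bonds that change, the level and the medium, and it could see no number of the calculation. One structure holds an allene unit and an imine. The other holds a carbon-nitrogen double bond with a hydroxyl group on its carbon. Partner A is `[H]/N=C\[CH2:7][CH:6]=[C:8]=C`, which bears C6, C7, C8 and H7, and partner B is `[H]/[N:2]=[CH:4]/O`, which bears N2 and C4.

Which atoms have to move? In partner A, C7 carries H7 and is bonded to the imine carbon and to C6, and C6 and C8 belong to the allene unit. In partner B, C4 bears the hydroxyl group and N2 bears a hydrogen. C4-C8 forms. H7 leaves C7 for N2: C7-H7 breaks and N2-H7 forms. C8-C6 drops to a single bond, C6-C7 rises to a double bond and C4-N2 drops to a single bond. The reacting atoms C4, C8, C6, C7, H7 and N2 make up a ring of six atoms at the transition state.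

What sort of step should this be? The forecaster reasoned that it would be a concerted ene reaction through one cyclic transition state. Partner A was expected to act as the ene component and partner B as the enophile.

How hard should the climb be? The forecaster argued that the lack of electron-withdrawing activation on the enophile should count against the step. It reasoned that the central allene carbon should be a good site for the new bond and that the imine should weaken the C7-H7 bond. The forecaster thought that making the C4-C8 bond while moving H7 onto N2 should still cost energy. The forecaster concluded with one figure for the barrier.

What should the transition state look like? The forecaster pictured H7 roughly midway between C7 and N2. It guessed the same length for C7-H7 and N2-H7. The forecaster concluded that the transition state would be central.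

Where does H7 stand in the calculation? Partner A begins with C7-H7 measuring 1.11 Å at the reactant end of the path, and next comes C7-H7 measuring 1.54 Å at the transition state. The forecast of 1.35 Å for C7-H7 came out 0.19 Å too short.

What of the nitrogen end of that hydrogen's path? The optimised structure has N2-H7 measuring 1.19 Å. The forecast of 1.35 Å for N2-H7 came out 0.16 Å too long.

The bond between the partners is the next to ask about. The path takes it from C4-C8 measuring 2.47 Å to C4-C8 measuring 1.53 Å at the product end of the path.

How far has each bond come? The charges are IAO charges and the bond orders are of Wiberg's kind, in the IAO basis, at B3LYP-D3(BJ)/def2-SVP. C4-C8 has covered 22% of the way to its product bond order at the transition state. In the same structure, N2-H7 has covered 62% of the way to its product bond order, and C7-H7 has covered 67% of the way to its product bond order. C7-H7 and N2-H7 are about equally far along at the transition state. The three forming and breaking bonds have made 50% of their change in bond order on average at the transition state, and the blind forecast that the transition state would be central holds: this is a central transition state.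

Which way does charge run between the partners? Partner B has given up 0.11 e of charge at the transition state, and partner A has taken up 0.11 e of charge at the transition state. Among the frontier orbitals, the gap from the HOMO of partner A to the LUMO of partner B at B3LYP-D3(BJ)/def2-SVP, 7.4 eV, and the gap from the HOMO of partner B to the LUMO of partner A at B3LYP-D3(BJ)/def2-SVP, 7.2 eV, are about the same.

What does the step cost, and where does the cost sit? Unless something else is named, an energy here is an electronic energy at ωB97M-V/def2-TZVP on geometries from B3LYP-D3(BJ)/def2-SVP in the gas phase, and a barrier is counted from the separated molecules. Bending each partner into shape is the opening item of the account. The electronic distortion energy of partner A at B3LYP-D3(BJ)/def2-SVP in the gas phase, 45.6 kcal/mol, is larger than that of partner B, 5.5 kcal/mol. Once distorted, the partners meet with an electronic interaction energy of -25.3 kcal/mol between the two distorted partners at the transition state at B3LYP-D3(BJ)/def2-SVP in the gas phase. The 45.6 kcal/mol of electronic energy to distort partner A, the 5.5 kcal/mol of electronic energy to distort partner B and the electronic interaction energy of -25.3 kcal/mol between them add up to the barrier of 25.8 kcal/mol in electronic energy above the separated molecules at B3LYP-D3(BJ)/def2-SVP in the gas phase.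

One question remains, the height of the climb. The calculation arrives at a 37.2 kcal/mol barrier in electronic energy above the separated molecules at ωB97M-V/def2-TZVP//B3LYP-D3(BJ)/def2-SVP in the gas phase. The blind forecast of 33.0 kcal/mol for the barrier in electronic energy above the separated molecules at ωB97M-V/def2-TZVP//B3LYP-D3(BJ)/def2-SVP in the gas phase came out 4.2 kcal/mol too low.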